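What could the forecaster see? It had the two drawn structures, the reactant `[nH]1[n:5][c:6]([NH2:2])[cH:3][cH:7]1` and the product `N1[N-:5][C+:6]([NH-:2])[CH2:3][CH+:7]1`, the list of bonds that change, and the method. It saw no length, no bond order and no energy.

What do the drawings themselves say? In the reactant H2 is bonded to N2, the nitrogen outside the five-membered ring. N2 is bonded to C6, and C6 is bonded to C3 within the ring. In the product the former H2 is bonded to C3. N2-H2 breaks and C3-H2 forms. At the saddle point the reacting atoms H2, N2, C6 and C3 make a ring of four.

What did the forecaster think of the two sides? The forecaster reasoned that the reactant ring is aromatic and that the product gives this up, with C3 saturated and N2 turned into an imine-type nitrogen. It reasoned that the product should therefore stand high above the reactant.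

How did it come to a barrier? The forecaster pictured H2 bridging N2 and C3 with C6 as the hinge. It reasoned that the two orbitals which H2 has to reach would be poorly aligned in such a tight ring. In the forecaster's view neither N5 nor C7 could help, so it expected a barrier of the size it thought typical for shifts of this kind.

How did it place the transition state? The forecaster argued that a product so high in energy should pull the transition state toward its own look. It expected N2-H2 to be stretched and C3-H2 to be formed beyond its middle stage, with both lengths above their normal values, and the transition state should then be late.

Whose numbers come next?

The data set of Grambow, Pattanaik and Green reports no path followed down from this saddle point; it checked that the motion of the imaginary mode fits the bonds that change. The saddle point and the energies at ωB97X-D3/def2-TZVP are the set's: electronic energies in the gas phase, each side as the set optimised it. Ours, at B3LYP-D3(BJ)/def2-SVP on the set's geometries, are the bond orders (Wiberg, IAO basis), the IAO charges and any energy named at that level.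

Where does H2 stand at the saddle point? The calculation gives 1.38 Å for C3-H2 and 1.43 Å for N2-H2 at the transition state. For reference, the calculation has N2-H2 measuring 1.01 Å in the reactant and C3-H2 measuring 1.09 Å in the product.

How far has each bond changed there? By the bond orders, N2-H2 has made 61% of its change in bond order at the transition state, and C3-H2 has made 47% of its change in bond order. In the mean, on average the two forming and breaking bonds stand at 54% of their change in bond order. The motion at the saddle point has a single imaginary frequency of 2179i cm-1.

How high is the climb? The calculation gives a 94.2 kcal/mol barrier above the reactant. For the two sides it gives a reaction energy that comes to 38.7 kcal/mol. The way back has a 55.6 kcal/mol reverse barrier above the product.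

What became of the forecast, item by item? On the forming bond: the blind forecast of 1.45 Å for C3-H2 at the transition state came out 0.07 Å too long, which counts as a hit. On the breaking bond: the forecast of 1.32 Å for N2-H2 came out 0.11 Å too short, which counts as a hit. On the place of the saddle point: the blind forecast that the transition state would be late does not hold: the transition state is central. On the height: the blind forecast of 68.0 kcal/mol for the barrier came out 26.2 kcal/mol too low.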